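In `C[N-:7][N+:2]#[C:1]C(F)(F)F.C[Si](C)(C)C[C:4]#[CH:5]>>C[Si](C)(C)C[c:4]1[c:1](C(F)(F)F)[n:2][n:7](C)[cH:5]1` the trifluoromethyl group sits on C1 and a methyl group on N7, the two ends of the chain C1, N2, N7 in `C[N-:7][N+:2]#[C:1]C(F)(F)F`. The alkyne `[CH:5]#[C:4]C[Si](C)(C)C` has a hydrogen on C5 and, on C4, a methylene carbon that bears the silicon: this is the (trimethylsilyl)methyl member. The trimethylsilyl member uses the alkyne `[CH:5]#[C:4][Si](C)(C)C`, with the silicon directly on C4. Everything else is the same. C1-C4 and N7-C5 are the two bonds that form. The varied group sits on C4, an atom that gains a bond.

What should the change do to the barrier? The forecaster reasoned that the trifluoromethyl group would leave the dipole electron-poor. It reasoned that a carbon-silicon bond one atom away from the triple bond would feed the alkyne's pi system and make C4 and C5 more nucleophilic. The forecaster thought that silicon directly on C4 would do little for the occupied pi level. It expected the three methyl groups on that silicon to get in the way of the trifluoromethyl group as C1-C4 formed. The forecaster concluded that the (trimethylsilyl)methyl member would have the lower barrier. It guessed a figure for the gap as well.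

Here the level is ωB97M-V/def2-TZVP//B3LYP-D3(BJ)/def2-SVP in the gas phase, energies are told in electronic energy and a barrier is measured from the separated molecules, save where something else is named. On the order of the two barriers, the blind forecast that the (trimethylsilyl)methyl member would have the lower barrier does not hold: the barrier in electronic energy above the separated molecules at ωB97M-V/def2-TZVP//B3LYP-D3(BJ)/def2-SVP in the gas phase for the (trimethylsilyl)methyl member, 9.0 kcal/mol, is higher than that for the trimethylsilyl member, 6.6 kcal/mol. The blind forecast of 2.5 kcal/mol for the gap by which the (trimethylsilyl)methyl member would lie below the other, both barriers taken in electronic energy above the separated molecules at ωB97M-V/def2-TZVP//B3LYP-D3(BJ)/def2-SVP in the gas phase, came out 4.9 kcal/mol too large.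

With the methylene carbon set between silicon and C4, the barrier in electronic energy above the separated molecules at ωB97M-V/def2-TZVP//B3LYP-D3(BJ)/def2-SVP in the gas phase of the (trimethylsilyl)methyl member lies 2.4 kcal/mol above that of the trimethylsilyl member. A second pair of barriers stands beside these, and the barrier in electronic energy above the separated molecules at B3LYP-D3(BJ)/def2-SVP in the gas phase for the (trimethylsilyl)methyl member, 3.3 kcal/mol, is higher than that for the trimethylsilyl member, 0.9 kcal/mol.

What do the two transition states look like? Bond orders are Wiberg bond orders in the IAO basis and charges are IAO charges, at B3LYP-D3(BJ)/def2-SVP. The varied group stands on C4, and the bond to ask about next is C1-C4, with N7-C5 beside it. At the transition state of the (trimethylsilyl)methyl member, C1-C4 and N7-C5 are about equally far along, and at the transition state of the trimethylsilyl member, N7-C5 and C1-C4 are about equally far along. As for the position on the path, the transition state is early in both members. The two members are about the same in the mean share of their change in bond order that the two forming bonds have made, the charge on C1, the charge on N7 and the synchronicity, all at the transition state.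

Where does the step end? The products are `Cn1cc(C[Si](C)(C)C)c(C(F)(F)F)n1` and `Cn1cc([Si](C)(C)C)c(C(F)(F)F)n1`, and the reaction energy in electronic energy between the separate, relaxed molecules of the two sides at ωB97M-V/def2-TZVP//B3LYP-D3(BJ)/def2-SVP in the gas phase for the (trimethylsilyl)methyl member, -115.7 kcal/mol, is lower than that for the trimethylsilyl member, -113.6 kcal/mol.

What then of the two alkyne carbons? For C4, the atom that bears the group, the charge on C4 at the transition state of the trimethylsilyl member, -0.33 e, is more negative than that at the transition state of the (trimethylsilyl)methyl member, -0.03 e. For C5, the atom that carries the hydrogen, the charge on C5 at the transition state of the trimethylsilyl member, -0.19 e, is more positive than that at the transition state of the (trimethylsilyl)methyl member, -0.25 e.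

Does the charge on C5 go along with the barrier here?

In this pair the lower barrier in electronic energy above the separated molecules at ωB97M-V/def2-TZVP//B3LYP-D3(BJ)/def2-SVP in the gas phase goes with the less negative charge on C5 at the transition state.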